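Question: for the rearrangement `CCC/[CH:8]=[CH:4]/[CH2:7][O:9][C:6](OC)=[CH2:1]>>CCC[C@H:8]([CH2:1][C:6](OC)=[O:9])[CH:4]=[CH2:7]`, say what is meant by the barrier and how its value depends on the kind of energy quoted.

Answer. The structures come first. In the reactant `[CH2:1]=[C:6](OC)[O:9][CH2:7]/[CH:4]=[CH:8]/CCC`, C6 carries a methoxy group, a terminal methylene C1 through a double bond, and the oxygen O9. O9 is joined to the methylene C7, C7 to C4, and C4 is doubly bonded to C8, which bears a propyl chain. In the product `[CH2:7]=[CH:4][C@H:8](CCC)[CH2:1][C:6](=[O:9])OC`, C8 is a stereocentre bound to C1, and C6 has become the carbonyl carbon of a methyl ester. One bond forms, C1-C8. One bond breaks, O9-C7. C6-O9 rises to a double bond, and so does C7-C4. C1-C6 drops to a single bond, as does C4-C8. At the transition state the reacting atoms form a ring of six atoms, and its shape is a chair.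

There is one saddle point, yet its height can be quoted in several ways. How high is it in bare electronic energy? Which way, and by how much, does each thermal term move it? Does the choice of standard state matter for a step with a single reactant molecule?

A convention is needed before any value is given: barriers are counted from the reactant at its lowest located minimum; unless something else is named they are given in electronic energy, in the gas phase, at ωB97M-V/def2-TZVP//B3LYP-D3(BJ)/def2-SVP. On that footing the optimised saddle point has a barrier in electronic energy above the reactant at its lowest located minimum at ωB97M-V/def2-TZVP//B3LYP-D3(BJ)/def2-SVP in the gas phase that comes to 24.1 kcal/mol.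

Next comes the zero-point term: going from electronic energy to electronic energy with zero-point energy at B3LYP-D3(BJ)/def2-SVP in the gas phase lowers the barrier, counted from the reactant at its lowest located minimum, by 1.4 kcal/mol. With that term included, the step shows a barrier in electronic energy with zero-point energy above the reactant at its lowest located minimum at ωB97M-V/def2-TZVP//B3LYP-D3(BJ)/def2-SVP in the gas phase that comes to 22.6 kcal/mol. For the thermal energy, going from electronic energy to enthalpy at B3LYP-D3(BJ)/def2-SVP in the gas phase lowers the barrier, counted from the reactant at its lowest located minimum, by 1.6 kcal/mol, and the result is a barrier in enthalpy above the reactant at its lowest located minimum at ωB97M-V/def2-TZVP//B3LYP-D3(BJ)/def2-SVP in the gas phase that comes to 22.4 kcal/mol.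

Then the free energy. In the harmonic treatment, going from electronic energy to free energy (harmonic, 1 atm) at B3LYP-D3(BJ)/def2-SVP in the gas phase moves the barrier, counted from the reactant at its lowest located minimum, by 0.4 kcal/mol, which counts as about the same. This corresponds to a barrier in free energy (harmonic, 1 atm) above the reactant at its lowest located minimum at ωB97M-V/def2-TZVP//B3LYP-D3(BJ)/def2-SVP in the gas phase that comes to 23.6 kcal/mol.

The standard state of a free energy for dissolved species is a fixed reference concentration of one mole per litre for every solute, in place of the reference pressure used for a gas. With that reference the calculation gives a barrier in free energy (harmonic, 1 M) above the reactant at its lowest located minimum at ωB97M-V/def2-TZVP//B3LYP-D3(BJ)/def2-SVP in the gas phase that comes to 23.6 kcal/mol.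

What remains is the treatment of the low modes. When they are handled after Grimme, going from electronic energy to free energy (low modes after Grimme, 1 atm) at B3LYP-D3(BJ)/def2-SVP in the gas phase lowers the barrier, counted from the reactant at its lowest located minimum, by 1.1 kcal/mol. The value to quote in that treatment is a barrier in free energy (low modes after Grimme, 1 atm) above the reactant at its lowest located minimum at ωB97M-V/def2-TZVP//B3LYP-D3(BJ)/def2-SVP in the gas phase that comes to 23.0 kcal/mol.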